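Let us put the two structures on the board, `C[C@@:2]1(/[N:8]=[NH+:1]\[CH2-:4])O[CH2:5]1` on the left and `C[C:2]1=[N:8][NH:1][CH2:4][CH2:5]O1` on the right, and start where the forecaster starts. The forecaster pictured the carbanion carbon reaching across to the methylene carbon of the three-membered ring. It reasoned that this methylene carbon would be handed from one carbon neighbour to the other in a single event. The forecaster thought that two things should push the step along, the opening of the small ring and the quenching of the separated charges. On those grounds it expected a great release of energy, and it expected the saddle point to sit early, close to the reactant in shape. The forecaster judged the carbanion to be a strong nucleophile, and it judged that the carbon left behind would be well supported as it picks up a double bond to nitrogen. The barrier should therefore be low in the forecaster's view, and the forecaster thought the main cost would be the bending needed to bring the two carbons near each other. For the geometry it expected the breaking bond to be stretched only moderately, while the forming bond should still be long.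

Now we read the drawing ourselves, slowly. C4 carries the formal negative charge and is attached to N1, which carries the formal positive charge and a hydrogen. N1 is doubly bonded to N8, and N8 hangs on C2, the ring carbon that also bears the methyl group. C2, C5 and the oxygen make up the three-membered ring. In the product the ring has six members, and the oxygen is still joined to both C2 and C5. So the carbon-oxygen bonds stay, C5-C2 breaks, and C5-C4 forms. The reacting atoms C5, C2, N8, N1 and C4 close a ring of five at the saddle point.

How does that five-ring look at the top? The calculation gives C5-C4 at 2.56 Å and C5-C2 at 1.90 Å at the transition state. For scale, we have C5-C2 measuring 1.48 Å at the reactant end of the path and C5-C4 measuring 1.53 Å at the product end of the path. The saddle point carries a single imaginary frequency of 616i cm-1, and in that motion C5-C2 makes up 68% of the stretching of the two forming and breaking bonds in the imaginary mode.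

Next we ask how much bonding is left and how much is already there. A word on definitions: the bond orders are of Wiberg's kind, in the IAO basis and the charges are IAO charges, at B3LYP-D3(BJ)/def2-SVP. The calculation finds a bond order of 0.47 for C5-C2 at the transition state and a bond order of 0.35 for C5-C4. Along the nitrogen bridge it gives a bond order of 1.36 for C4-N1 and a bond order of 1.43 for C2-N8. Expressed as progress, C5-C2 has covered 51% of the way to its product bond order, while C5-C4 has covered 33% of the way to its product bond order. On average, the two forming and breaking bonds have made 42% of their change in bond order on average.

What about the charge on the migrating carbon and its two partners? For C5 the calculation gives a charge of -0.09 e on C5 at the reactant end of the path and a charge of -0.20 e on C5 at the transition state. For C4 it gives a charge of -0.32 e on C4 at the reactant end of the path and a charge of -0.28 e on C4 at the transition state.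

Now the energies, and the convention we keep for them: what follows is electronic energy at ωB97M-V/def2-TZVP on geometries from B3LYP-D3(BJ)/def2-SVP in the gas phase wherever nothing else is named, with each barrier counted from the minimum at the reactant end of the path. According to the calculation, the same saddle point gives a barrier in electronic energy above the minimum at the reactant end of the path in the gas phase of 31.0 kcal/mol at B3LYP-D3(BJ)/def2-SVP, 33.8 kcal/mol at M06-2X/def2-TZVP and 33.2 kcal/mol at ωB97M-V/def2-TZVP. Across the whole step the calculation gives a reaction energy of -52.5 kcal/mol in electronic energy between the minima at the two ends of the path at ωB97M-V/def2-TZVP//B3LYP-D3(BJ)/def2-SVP in the gas phase. As for the profile, the path has a single stage.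

We can now go down the list item by item. On the height of the climb: the blind forecast of 14.0 kcal/mol for the barrier in electronic energy above the minimum at the reactant end of the path at ωB97M-V/def2-TZVP//B3LYP-D3(BJ)/def2-SVP in the gas phase came out 19.2 kcal/mol too low. On the place of the saddle point along the path: the blind forecast that the transition state would be early does not hold: the saddle point is central. On the forming bond: the blind forecast of 2.30 Å for C5-C4 at the transition state came out 0.26 Å too short. On the breaking bond: the forecast of 1.95 Å for C5-C2 came out 0.05 Å too long, which counts as a hit.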